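`C[N+:8]([B-:7](F)(F)[CH2:9][C:2](c1ccccc1F)=[CH2:3])=[CH2:4]`

C3-C4 is the bond to be made and C9-B7 is the bond to be broken in the reaction as drawn: `C[N+:8]([B-:7](F)(F)[CH2:9][C:2](c1ccccc1F)=[CH2:3])=[CH2:4]>>C[N:8]([B:7](F)F)[CH2:4][CH2:3][C:2](c1ccccc1F)=[CH2:9]`.

The step drawn here, read from left to right, is a transfer of the allyl group from boron to the imine carbon within the adduct of an allylborane with an imine, over a ring of six, giving an aminoborane.

What stands at boron in the reactant? B7 bears two fluorines, the methylene carbon C9 and N8, and it carries a formal negative charge.

What stands at nitrogen? N8 carries a formal positive charge. Besides B7 it bears a methyl group, and it is double-bonded to the methylene carbon C4, the imine carbon.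

What does the allyl group look like as drawn? C9 is single-bonded to C2, and C2 is double-bonded to the methylene end C3. C2 also bears an ortho-fluorophenyl group.

Where do the two named bonds lie? C3 is the allyl end with no bond to boron, and it is joined to the imine carbon C4. C9 is the allyl end that leaves boron.

Which bonds change between double and single? C3-C2 drops to a single bond. N8-C4 drops to a single bond. C2-C9 rises to a double bond.

What is the product? B7 now bears two fluorines and N8, and neither B7 nor N8 carries a formal charge. N8 bears the methyl group, B7 and C4. A chain runs from N8 through C4 and C3 to C2, which bears the ortho-fluorophenyl group and the methylene end C9.

Each barrier stands above the reactant at its lowest located minimum; the geometries are those optimised in the gas phase, and a solvent model enters by single-point energies on them; the level is B3LYP-D3(BJ)/def2-SVP throughout, and the kind of energy is electronic. This step's numbers are for its boat transition state, which lies above the chair. In the gas phase this step's barrier is 12.4 kcal/mol; in a conductor-like polarizable continuum model of acetonitrile it is 15.2 kcal/mol: the change of medium shifts the barrier by +2.8 kcal/mol. In the class as counted, 192 steps, the shift of the barrier has +2.0 kcal/mol as its median and +1.1 kcal/mol to +3.1 kcal/mol as the span of eight in ten; this step, itself counted, lies within that span. Where a further step of this class comes in, the barrier in the gas phase plus 2.0 kcal/mol serves as the estimate of the one in the conductor-like model of acetonitrile; the margin on that is 1.1 kcal/mol, the span's greatest distance from the median; the margin takes up the spread of the shift: how near a continuum model comes to a real solvent is another matter; the margin of this class is larger than half of its median shift (1.1 kcal/mol against 2.0 kcal/mol): in eight of ten counted steps the barrier shifts the same way, by +1.1 kcal/mol at one end and +3.1 kcal/mol at the other, so the class gives the direction and not the size. Worked through for this step, 12.4 kcal/mol plus 2.0 kcal/mol equals 14.4 kcal/mol; the barrier computed in the conductor-like model of acetonitrile is 15.2 kcal/mol, and that leaves 0.8 kcal/mol, inside the margin; without the 2.0 kcal/mol of the rule the gap is 2.8 kcal/mol.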